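I start with what is drawn. `[CH2:9]=[CH:2]/[CH:8]=[CH:6]/C1CC1` is a chain of four carbons: C6, C8, C2 and C9. C8-C6 and C9-C2 are its double bonds. A cyclopropyl group stands on C6. C9 is a bare methylene end. C8 and C2 carry only hydrogen. `N#C/[CH:7]=[CH:3]\C#N` has two carbons, C7 and C3, joined by a double bond. Each carries one cyano group, and the two cyano groups stand on the same side of C7-C3.

What must change? Two bonds form: C9-C7 and C6-C3. C7-C3 drops to a single bond. C9-C2 and C8-C6 drop to single bonds too, and C2-C8 rises to a double bond. I count the product ring: C6, C8, C2, C9, C7, C3. That makes six carbons, with one double bond left in the ring.

Where is the fork? The bonds are the same on both paths. The name differs: endo or exo. The endo path leads to `N#C[C@@H:3]1[C@H:7](C#N)[CH2:9][CH:2]=[CH:8][C@@H:6]1C1CC1`, and the exo path leads to `N#C[C@@H:3]1[C@H:7](C#N)[CH2:9][CH:2]=[CH:8][C@H:6]1C1CC1`. I compare the two drawings. They differ at C6 alone, in the configuration there.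

What should tell the two apart? The forecaster reasoned that the cyclopropyl group would penalize neither path much. It reasoned that the decision would rest on the orientation of the two cyano groups. In the endo arrangement they would lie near C8 and C2, and their pi systems could overlap with that of the four-carbon chain. In the exo arrangement they would point away into empty space. The forecaster thought that a small, linear cyano group would cost little to place near the chain. The forecaster judged that the attractive contact would be real but weak, and it expected the gap between the paths to come from that contact. The forecaster expected that the endo path would have the lower barrier.

Now the heights. The level is ωB97M-V/def2-TZVP//B3LYP-D3(BJ)/def2-SVP in the gas phase and the energies are given in electronic energy, unless something else is named; a barrier is counted from the separated molecules. The blind forecast that the endo path would have the lower barrier holds: the barrier in electronic energy above the separated molecules at ωB97M-V/def2-TZVP//B3LYP-D3(BJ)/def2-SVP in the gas phase on the exo path, 16.1 kcal/mol, is higher than that on the endo path, 14.7 kcal/mol. Next, the size of the separation. The blind forecast of 1.0 kcal/mol for the gap by which the endo path would lie below the other, both barriers taken in electronic energy above the separated molecules at ωB97M-V/def2-TZVP//B3LYP-D3(BJ)/def2-SVP in the gas phase, came out 0.4 kcal/mol too small, which counts as a hit.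

I state the result for the fork plainly. The barrier in electronic energy above the separated molecules at ωB97M-V/def2-TZVP//B3LYP-D3(BJ)/def2-SVP in the gas phase of the endo path lies 1.4 kcal/mol below that of the exo path. With that number in hand, the endo path is favoured over the exo path, of the paths computed.

Now I go inside the transition states. Each one holds a ring of six reacting atoms, endo on one path and exo on the other. I fix the terms. By bond order is meant the Wiberg bond order in the IAO basis, by charge the IAO charge, at B3LYP-D3(BJ)/def2-SVP. I look at C9-C7 and C6-C3, and at the four carbons they join. The two paths are about the same in the share of its change in bond order that C9-C7 has made, the share of its change in bond order that C6-C3 has made, the charge on C9, the charge on C6, the charge on C7 and the charge on C3, all at the transition state. Where do the saddle points stand along the path? The transition state is early in both paths.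

I move on to the two products. The reaction energy in electronic energy between the separate, relaxed molecules of the two sides at ωB97M-V/def2-TZVP//B3LYP-D3(BJ)/def2-SVP in the gas phase on the exo path, -48.3 kcal/mol, and that on the endo path, -48.2 kcal/mol, are about the same.

One more pair of barriers remains. The barrier in electronic energy above the separated molecules at B3LYP-D3(BJ)/def2-SVP in the gas phase on the exo path, 10.0 kcal/mol, and that on the endo path, 9.2 kcal/mol, are about the same.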